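`CC[CH:5]=[N+:6]=[N-:7].C[C:2]1=[CH:4]C1`

Which bonds have to be made and which broken among C5, N6, N7, C2 and C4? Here is the step: `CC[CH:5]=[N+:6]=[N-:7].C[C:2]1=[CH:4]C1>>CC[C@H:5]1[N:6]=[N:7][C@@:2]2(C)C[C@@H:4]12`. As drawn, from left to right, this step is a 1,3-dipolar cycloaddition of a diazo compound to an alkene.

Take the left side. You have the diazo compound `CC[CH:5]=[N+:6]=[N-:7]`, whose C5 carries an ethyl group and one hydrogen, with N6 drawn with the positive formal charge and N7 with the negative one. Its partner is the alkene `C[C:2]1=[CH:4]C1`, a cyclopropene: the double bond in its ring runs from C2, which carries a methyl group, to C4, which carries a hydrogen. What is new on the right? Two bonds form: C5-C4 and N7-C2. What is gone? No bond breaks outright, but C5-N6 drops to a single bond, and so does C4-C2. You end with one molecule, `CC[C@H:5]1[N:6]=[N:7][C@@:2]2(C)C[C@@H:4]12`, in which C5, N6, N7, C2 and C4 make up a five-membered ring, fused at C4-C2 to the three-membered ring. The formal charges on N6 and N7 are gone, and C5, C2 and C4 are drawn as stereocentres.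

Both reaction energies are taken between the separate, relaxed molecules of the two sides, the reactant side's energy being taken off the product side's; everything here is at B3LYP-D3(BJ)/def2-SVP in the gas phase, the geometries and harmonic frequencies too; the class is one in which two molecules become one. This step's reaction energy is -59.6 kcal/mol in electronic energy and -54.1 kcal/mol with zero-point energy: a correction of +5.5 kcal/mol. Every vibration keeps some energy even at absolute zero, its zero-point energy; one molecule made from two has more vibrations than the two had together. Over 22,029 computed steps of every class in which two molecules become one (up to 28 non-hydrogen atoms), the median of the corrections is +4.5 kcal/mol and four in five fall between +3.4 kcal/mol and +5.6 kcal/mol; a step of an unknown class can go by this: add 4.5 kcal/mol to its electronic reaction energy, give or take 1.1 kcal/mol. That count is mostly of cycloadditions, though, and a whole class of any kind can lie outside its margin. The 719 steps counted for this class have their median correction at +4.9 kcal/mol, and four in five of the corrections lie between +4.1 kcal/mol and +5.6 kcal/mol; this step's own correction lies inside that range. To estimate the reaction energy with zero-point energy of a further step of this class, add 4.9 kcal/mol to its electronic reaction energy and allow 0.8 kcal/mol, that range's farthest reach from its median; the two margins come from how far the corrections scatter; the error of the level itself is in neither. For this step the coarser estimate is -55.1 kcal/mol, the computed value -54.1 kcal/mol: 1.0 kcal/mol away, inside the coarser rule's margin of 1.1 kcal/mol. Worked with the class's median, -59.6 kcal/mol plus 4.9 kcal/mol comes to -54.7 kcal/mol, 0.6 kcal/mol from the computed -54.1 kcal/mol, inside the class's margin of 0.8 kcal/mol; on this step the class's rule is the closer of the two.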